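Bonds to make and break in `COC[C@H]1[C@H](C(=O)OC)[C@H:4]2[CH:3]=[CH:2][C@@H:1]1[C:7](=O)[O:9]2>>O=[C:7]=[O:9].COC[C@H]1[C@H](C(=O)OC)[CH:4]=[CH:3][CH:2]=[CH:1]1`: two bonds break, C1-C7 and C4-O9, and no bond forms between atoms that start unconnected.

Reading the reactant `COC[C@H]1[C@H](C(=O)OC)[C@H:4]2[CH:3]=[CH:2][C@@H:1]1[C:7](=O)[O:9]2` atom by atom: a six-membered carbocycle runs through C1, C2, C3 and C4, then through two unlabelled saturated carbons back to C1. C2 and C3 share the one carbon-carbon double bond of that ring. C1 also carries the carbonyl carbon C7, C7 is joined to O9, and O9 closes onto C4. That makes a lactone bridge across the carbocycle, with C1 and C4 as the two bridgeheads, each bearing one hydrogen. Three bridges link those bridgeheads: the alkene carbons C2 and C3, the lactone atoms C7 and O9, and the two saturated carbons.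

Now the substituents, as drawn. The saturated ring carbon joined to C1 bears a methoxymethyl group. The saturated ring carbon joined to C4 bears a methyl ester group. These two carbons are bonded to each other. C2 and C3 each bear one hydrogen, and C7 bears its carbonyl oxygen. Neither the methoxymethyl group nor the methyl ester group stands directly on a labelled atom.

The step drawn here, read from left to right, is a retro-Diels-Alder loss of carbon dioxide from the bicyclic adduct of a 2-pyrone and an alkene.

My account of the step, bond by bond. Once C1-C7 and C4-O9 are cut, the lactone bridge leaves as one piece of three atoms: C7, O9 and the carbonyl oxygen. O9-C7 rises to a double bond, and that fragment is `O=C=O`. In the ring, C1-C2 rises to a double bond, C3-C4 rises to a double bond, and C2-C3 drops to a single bond. The ring that stays is the cyclohexadiene `COC[C@@H]1[CH:1]=[CH:2][CH:3]=[CH:4][C@H]1C(=O)OC`, with its two double bonds joined through C2-C3. Its two saturated carbons still bear the methoxymethyl and methyl ester groups, and the bonds to those groups are untouched. C1 and C4 each keep their hydrogen and are now alkene carbons.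

Energies are electronic, at B3LYP-D3(BJ)/def2-SVP in the gas phase, counted from the minimum at the reactant end of the path; how far a bond has come means the share made of its change in Wiberg bond order between the path's two ends.

30.4 kcal/mol is the barrier, -8.0 kcal/mol the reaction energy.

The saddle point in numbers: C1-C7 1.76 Å (bond order 0.62) and C4-O9 2.21 Å (bond order 0.25).

53%: so far, on the mean, the two breaking bonds have come at the saddle point; over 246 steps of the class, computed alike, the median is 54%, and the middle eight tenths run from 53% to 55%: this step lies at the lower edge of that span, within a point of its end.

These steps split at their median reaction energy, -9.5 kcal/mol: the more downhill half has its saddle points at a median of 54%, the other half at 54%: within a point of each other: in this class the two halves do not part; this step is of the less downhill half.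

Three classes computed alike, in the order of their median reaction energies, each with that median and with the median of how far the bonds have come at its saddle points: a 1,5-electrocyclisation of an N-vinyl nitrile imine, 108 steps: -39.9 kcal/mol, 26%; this step's class, 246 steps: -9.5 kcal/mol, 54%; a sulfoxide syn elimination, 70 steps: +1.4 kcal/mol, 50%.

Over the steps of this step's class the bond in C1-C7's place is the further along at the saddle point in 0 of every 100, the one in C4-O9's place in 100; in 0 the two are level or no call can be made; in this step C4-O9 is the further along.

On a next step of this step's class allow for one point to either side of the class's median: eight of ten or more of its steps lie within that. At the more reliable ωB97M-V/def2-TZVP the median reaction energy for the 1,5-electrocyclisation of an N-vinyl nitrile imine would be about -51 kcal/mol in place of -39.9 kcal/mol. At ωB97M-V/def2-TZVP the median reaction energy for the sulfoxide syn elimination would be about +10 kcal/mol in place of +1.4 kcal/mol.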